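Take the step as drawn and look at what sits on the reacting atoms: `C[C:3](C)=[N+:7](c1ccco1)[BH3-:8]>>C[CH:3](C)[N:7](c1ccco1)[BH2:8]`. The step drawn here, read from left to right, is a hydride shift from boron to carbon in the Lewis adduct of a borane and an imine. The step starts from the Lewis adduct of the borane and the imine, and the B-N bond stays; the saddle point and the path are computed here for that adduct alone, in the gas phase. What do you find on C3? Two methyl groups and a double bond to N7. And on N7? It carries a furan ring, bonded through the ring carbon next to the ring oxygen, and it carries B8; as drawn, N7 has a formal positive charge. B8 holds three hydrogens, H8 among them, and a formal negative charge. Which bonds change? H8-C3 forms and B8-H8 breaks, so H8 passes from boron to carbon. C3-N7 drops to a single bond. What do you have on the right? C3 now bears the former H8 and belongs to an isopropyl group on N7. N7 has three single bonds, to C3, the furan ring and B8. B8 keeps two hydrogens, and neither N7 nor B8 has a formal charge.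
The level is B3LYP-D3(BJ)/def2-SVP throughout, and the kind of energy is electronic; nothing was optimised in a solvent model: the gas-phase geometries are kept, and the energy in such a model is computed on them as they are; barriers are heights above the reactant at its lowest located minimum. This step's barrier stands at 23.2 kcal/mol in the gas phase and at 25.5 kcal/mol in a conductor-like polarizable continuum model of acetonitrile, and the shift is +2.3 kcal/mol. Across the 108 steps counted in this class, the barrier shifts by a median of +2.7 kcal/mol, in eight of ten steps by +1.9 kcal/mol to +3.3 kcal/mol; this step is one of the counted; it lies within that span. If a further step of this class is in question, to get the barrier in the conductor-like model of acetonitrile, add 2.7 kcal/mol to the one in the gas phase; the margin that goes with the estimate is 0.8 kcal/mol, the farthest that the span runs from its median; that margin is on the change of medium alone. For the step at hand, 23.2 kcal/mol plus 2.7 kcal/mol gives 25.9 kcal/mol, and the calculation in the conductor-like model of acetonitrile has 25.5 kcal/mol, so that 0.4 kcal/mol lies between the two, inside the margin; with nothing added the gap would be 2.3 kcal/mol.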